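The first thought on seeing these two structures would be of the price of joining them. The step as drawn is `COC(=O)[c:6]1o[cH:9][cH:2][cH:1]1.Fc1cccc([CH:5]=[O:7])c1>>COC(=O)[C@@:6]12O[C@@H:9]([CH:2]=[CH:1]1)[O:7][C@H:5]2c1cccc(F)c1`. The step drawn here, read from left to right, is a hetero-Diels-Alder reaction of a diene with a heterodienophile. Partner A is `COC(=O)[c:6]1[cH:1][cH:2][cH:9]o1`, which bears C1, C2, C6 and C9, and partner B is `[O:7]=[CH:5]c1cccc(F)c1`, which bears C5 and O7.

Reading the drawing, the ester group stands on C6, next to the ring oxygen, and C9 is the other ring carbon joined to that oxygen. C5 is the aldehyde carbon, it carries the fluorophenyl ring, and O7 is its oxygen. Two bonds form: C6-C5 and C9-O7. C9 ends up joined to two oxygens, and the old ring oxygen now bridges C6 and C9.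

The forecaster reasoned that the ring of partner A would have to give up its special ring character. It reasoned that the strong carbonyl double bond would have to turn into two single bonds. The forecaster concluded that little would be gained overall and that the barrier should stand well above that of an ordinary diene adding to an alkene. It thought that the ester on C6 would slow the attack somewhat. C5 should be the electrophilic end of partner B, and the fluorine on the aryl ring should make it slightly more so. The forecaster pictured partner A as the electron-rich side, with C6-C5 as the contact that would be well along at the transition state. O7 was thought to be a poor nucleophile toward C9 until partner B had taken up electron density. C9-O7 should therefore stay noticeably longer than C6-C5. The forecaster expected a transition state that would be neither early nor clearly late but central, with the carbon-carbon bond well along and the carbon-oxygen bond still open. It guessed a figure for the barrier and for each of the two distances.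

Now to the calculation. The path is the endo one, and the reacting atoms form a ring of six atoms at the transition state. That structure has a single imaginary frequency of 574i cm-1, and along the path the bonds change in one stage.

Take the carbon-carbon contact. The optimised structure has C6-C5 measuring 1.99 Å at the transition state, and the calculation ends with C6-C5 measuring 1.60 Å at the product end of the path. The blind forecast of 2.05 Å for C6-C5 at the transition state proved 0.06 Å too long, which counts as a hit.

The carbon-oxygen contact comes next, with C9-O7 measuring 1.78 Å and then C9-O7 measuring 1.46 Å at the product end of the path. The blind forecast of 2.40 Å for C9-O7 at the transition state proved 0.62 Å too long.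

How far have the bonds come? Bond orders are Wiberg bond orders in the IAO basis and charges are IAO charges. The bond order of C6-C5 at the transition state, 0.50, and that of C9-O7, 0.52, are about the same. C6-C5 has covered 57% of the way to its product bond order at the transition state, and C9-O7 has covered 58% of the way to its product bond order. The two forming bonds have made 58% of their change in bond order on average. At the transition state, C9-O7 and C6-C5 are about equally far along.

The old ring bonds change as well. In the product C1-C2 rises to a double bond, while C6-C1 and C2-C9 each drop to a single bond, and C5-O7 drops to a single bond too. The transition state has a bond order of 1.67 for C1-C2 at the transition state, a bond order of 1.17 for C6-C1 and a bond order of 1.15 for C2-C9. The aldehyde side of the structure has a bond order of 1.28 for C5-O7. The blind forecast that the transition state would be central holds: the transition state is central.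

What about the frontier orbitals of the two partners? The gap from the HOMO of partner A to the LUMO of partner B at B3LYP-D3(BJ)/def2-SVP, 4.6 eV, is smaller than the gap from the HOMO of partner B to the LUMO of partner A at B3LYP-D3(BJ)/def2-SVP, 6.0 eV. Which way does charge go between them? Partner A has given up 0.21 e of charge at the transition state, and partner B has taken up 0.21 e of charge at the transition state.

Now for the energy, starting with what it costs to bend each partner into its transition-state shape and what the contact between them returns. The level is B3LYP-D3(BJ)/def2-SVP in the gas phase, the energies are given in electronic energy with zero-point energy and a barrier is counted from the separated molecules, unless something else is named. The electronic distortion energy of partner B at B3LYP-D3(BJ)/def2-SVP in the gas phase, 16.3 kcal/mol, is smaller than that of partner A, 33.5 kcal/mol. The 33.5 kcal/mol of electronic energy to distort partner A, the 16.3 kcal/mol of electronic energy to distort partner B and the electronic interaction energy of -25.6 kcal/mol between them add up to the barrier of 24.2 kcal/mol in electronic energy above the separated molecules at B3LYP-D3(BJ)/def2-SVP in the gas phase.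

Before the barrier itself, consider the balance of the whole step. The two sides of the equation stand apart by a reaction energy of 15.5 kcal/mol at B3LYP-D3(BJ)/def2-SVP in the gas phase, in electronic energy with zero-point energy, between the separate, relaxed molecules of the two sides.

A synthetic chemist picks a solvent next, and that question comes now. Toluene goes first, and going from the gas phase to a conductor-like polarizable continuum model of toluene at B3LYP-D3(BJ)/def2-SVP, in electronic energy, moves the barrier, counted from the separated molecules, by 0.8 kcal/mol: the two values count as about the same. Then going from the gas phase to the SMD (solvation model based on density) continuum model of toluene at B3LYP-D3(BJ)/def2-SVP, in electronic energy, raises the barrier, counted from the separated molecules, by 1.2 kcal/mol. For acetonitrile, going from the gas phase to a conductor-like polarizable continuum model of acetonitrile at B3LYP-D3(BJ)/def2-SVP, in electronic energy, raises the barrier, counted from the separated molecules, by 1.5 kcal/mol. Then going from the gas phase to the SMD (solvation model based on density) continuum model of acetonitrile at B3LYP-D3(BJ)/def2-SVP, in electronic energy, moves the barrier, counted from the separated molecules, by 0.9 kcal/mol: the two values count as about the same.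

A practical reader will also want to see other functionals on the same structures. One of them gives a 20.9 kcal/mol barrier at PBE0-D3(BJ)/def2-SVP//B3LYP-D3(BJ)/def2-SVP in the gas phase, in electronic energy with zero-point energy, above the separated molecules. Another gives a 25.5 kcal/mol barrier at ωB97X-D/def2-SVP//B3LYP-D3(BJ)/def2-SVP in the gas phase, in electronic energy with zero-point energy, above the separated molecules. A third gives a 34.8 kcal/mol barrier at B3LYP/6-31G(d)//B3LYP-D3(BJ)/def2-SVP in the gas phase, in electronic energy with zero-point energy, above the separated molecules.

Set against these stands the main figure, a 25.3 kcal/mol barrier at B3LYP-D3(BJ)/def2-SVP in the gas phase, in electronic energy with zero-point energy, above the separated molecules. The blind forecast of 30.0 kcal/mol for the barrier in electronic energy with zero-point energy above the separated molecules at B3LYP-D3(BJ)/def2-SVP in the gas phase proved 4.7 kcal/mol too high.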